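How high is the climb from the two molecules on the left to the fused rings on the right? Let us put the step on the board: `N#C[C:5]#[N+:6][O-:1].CSC1=CC(=O)[CH:9]=[CH:3]C1=O>>CSC1=CC(=O)[C@H:9]2[C:5](C#N)=[N:6][O:1][C@H:3]2C1=O`.

As drawn, from left to right, this step is a 1,3-dipolar cycloaddition of a nitrile oxide to an alkene.

Partner A is `N#C[C:5]#[N+:6][O-:1]`, which bears O1, C5 and N6, and partner B is `CSC1=CC(=O)[CH:9]=[CH:3]C1=O`, which bears C3 and C9. Reading the drawing, C5 carries the cyano group and a triple bond to N6. N6 is formally positive and carries O1, which is formally negative. Partner B is a six-membered ring with two carbonyl groups, and a methylthio group stands on one of its two ring double bonds. The other ring double bond is C9-C3. Each of these two carbons bears one hydrogen and sits next to a carbonyl carbon.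

Two bonds form, C5-C9 and O1-C3, and a new five-membered ring appears, fused to the old six-membered one. No bond breaks as drawn. C9-C3 drops to a single bond, and C5-N6 is drawn triple on the left and double on the right.

That leaves us with several open questions. Do these changes run in a single stage? How long are the new bonds at the transition state, and how far has each come? Which partner gives electrons, and what does each one pay in bending?

Take the path itself. Along the path the bonds change in one stage. The optimised transition state has 2.16 Å for C5-C9 and 2.33 Å for O1-C3 at the transition state. Against that stand a C5-C9 distance of 1.52 Å at the product end of the path and an O1-C3 distance of 1.47 Å.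

To judge progress we need a yardstick. The bond orders are of Wiberg's kind, in the IAO basis and the charges are IAO charges, at B3LYP-D3(BJ)/def2-SVP. C5-C9 stands at 32% of its change in bond order at the transition state, and O1-C3 stands at 23% of its change in bond order. On average the two forming bonds stand at 27% of their change in bond order, and the transition state is early. The bonds already present show C5-N6 with a bond order of 1.97 at the transition state, C9-C3 with a bond order of 1.54 and N6-O1 with a bond order of 1.48.

Now, which partner gives electrons? We look to the frontier orbitals, where the gap from the HOMO of partner B to the LUMO of partner A at B3LYP-D3(BJ)/def2-SVP, 4.4 eV, is smaller than the gap from the HOMO of partner A to the LUMO of partner B at B3LYP-D3(BJ)/def2-SVP, 4.9 eV. At the transition state the calculation places a net charge of -0.01 e on partner A at the transition state against a net charge of 0.01 e on partner B at the transition state.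

Next come the energies. Here the level is B3LYP-D3(BJ)/def2-TZVP//B3LYP-D3(BJ)/def2-SVP in the gas phase, energies are told in enthalpy and a barrier is measured from the separated molecules, save where something else is named. What does the bending cost each partner? In the calculation, the electronic distortion energy of partner A at B3LYP-D3(BJ)/def2-SVP in the gas phase, 19.8 kcal/mol, is larger than that of partner B, 4.3 kcal/mol. For the electronic barrier, the 19.8 kcal/mol of electronic energy to distort partner A, the 4.3 kcal/mol of electronic energy to distort partner B and the electronic interaction energy of -15.3 kcal/mol between them add up to the barrier of 8.8 kcal/mol in electronic energy above the separated molecules at B3LYP-D3(BJ)/def2-SVP in the gas phase.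

Back to our opening question: the calculation gives a barrier that comes to 10.8 kcal/mol above the separated molecules, in enthalpy at B3LYP-D3(BJ)/def2-TZVP//B3LYP-D3(BJ)/def2-SVP in the gas phase. And where does the step end? The computed step closes with a -26.6 kcal/mol reaction energy between the separate, relaxed molecules of the two sides, in enthalpy at B3LYP-D3(BJ)/def2-TZVP//B3LYP-D3(BJ)/def2-SVP in the gas phase. For steps of this kind the more reliable ωB97M-V/def2-TZVP puts the reaction energy about 12 kcal/mol lower than B3LYP-D3(BJ)/def2-TZVP does, which would make it about -39 kcal/mol in enthalpy for this step.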